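`CC[C:4]([N-:7][N+:6]#[C:2]C)=[O:5]`

Which bonds have to be made and broken among C2, N6, N7, C4 and O5 in `CC[C:4]([N-:7][N+:6]#[C:2]C)=[O:5]>>CC[c:4]1[n:7][n:6][c:2](C)[o:5]1`?

As drawn, from left to right, this step is a ring closure of an N-acyl nitrile imine to a 1,3,4-oxadiazole.

Start with what you have on the left: an open chain that you can read from one end to the other. A methyl group sits on C2. C2 carries a triple bond to N6, and N6 bears the formal positive charge. N6 is joined by a single bond to N7, which bears the formal negative charge. N7 is joined by a single bond to C4, the carbon of the acyl group, and C4 carries the ethyl group and a double bond to O5. What stands at the two ends of this reacting chain? C2 stands at one end and O5 at the other, with N6, N7 and C4 between them.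

So what has to happen? One new bond forms, and that bond is C2-O5. How many bonds break outright? None: every pair of atoms joined on the left is still joined on the right. The other three changes are changes of bond order, and you can read them off the Kekulé form of the product. C4-O5 drops to a single bond. N7-C4 rises to a double bond. C2-N6, a triple bond on the left, drops to a double bond. Does any atom leave or arrive? No: both sides hold the same atoms, and no hydrogen changes place.

What is new on the right is a neutral five-membered ring, closed by C2-O5, in which O5 is bonded to two carbons and neither nitrogen bears a formal charge.

In this class one molecule passes through the saddle point; level, geometries and harmonic frequencies: B3LYP-D3(BJ)/def2-SVP, gas phase; both barriers count from the reactant at its lowest located minimum.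

Vibrations keep half a quantum each even at absolute zero: the zero-point energy; its change on the way to the saddle point goes into the barrier.

6.9 kcal/mol in electronic energy, 6.7 kcal/mol with zero-point energy: a correction of -0.2 kcal/mol.

Four in five of 97 counted reactions of the class show a correction from -0.5 kcal/mol to -0.3 kcal/mol, median -0.4 kcal/mol.

A margin of 0.1 kcal/mol around the electronic barrier less 0.4 kcal/mol took in at least four in five of these reactions: keep it for a further reaction.

What the median correction gives here, 6.5 kcal/mol, misses the computed 6.7 kcal/mol by 0.2 kcal/mol: outside the margin.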